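In `C=[C:5](C)[C:7](=O)[NH:3][C:4](=O)O>>C=[C:5](C)[C:4](=O)O.O=[C:7]=[NH:3]`, C4-C5 has to be made while C7-C5 and N3-C4 have to be broken: what kind of step is this, and how far apart do two kinds of calculation put its barrier?

The steps classed with this one are steps that start from one molecule, taken from two public data sets and computed anew; they share one pattern of bonds with it: a carbon-carbon bond forms, a carbon-carbon bond breaks, a carbon-nitrogen bond breaks and a carbon-nitrogen single bond becomes a double bond. Of a structure only the changing bonds, and which of them have an atom in common, decide on membership; 10 non-hydrogen atoms is the largest member's size.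

The reactant is one open chain. C5 is an alkene carbon: it carries a methyl group and a double bond to a methylene end, and its remaining bond goes to C7. C7 is a carbonyl carbon, with a double bond to its oxygen and single bonds to C5 and N3. N3 stands between two carbonyl carbons, C7 and C4, and bears one hydrogen. C4 has a double bond to its oxygen and carries a hydroxyl group. In the reactant, a path of three bonds links C4 to C5, through N3 and C7.

In this one step, C4-C5 forms, C7-C5 and N3-C4 break, and N3-C7 rises to a double bond. At the saddle point, the reacting atoms C4, C5, C7 and N3 form a ring of four atoms. Two molecules result. In one, the new bond gives C5 a carboxylic acid group, with C4 as its carbon. In the other, C7 bears double bonds to N3 and to its oxygen, and N3 bears one hydrogen.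

Gas phase, electronic energies, barriers from the minimum at the reactant end of the path; the geometries come from B3LYP-D3(BJ)/def2-SVP. Between B3LYP/def2-SVP and B3LYP-D3(BJ)/def2-SVP this step's barrier moves by -0.8 kcal/mol: from 82.1 kcal/mol to 81.3 kcal/mol. The class's own record, 162 steps computed alike: a median move of -0.6 kcal/mol, eight of ten from -1.7 kcal/mol to +0.2 kcal/mol: this step lies inside that span. Here the allowance outweighs the class's median move, -0.6 kcal/mol; for a next step computed alike expect the barrier at B3LYP-D3(BJ)/def2-SVP within 1.1 kcal/mol of its barrier at B3LYP/def2-SVP plus the class's median: in the class itself that held for eight of ten or more of the steps. Taken as it is, this step's barrier at B3LYP/def2-SVP misses the one at B3LYP-D3(BJ)/def2-SVP by 0.8 kcal/mol; with the median added it reads 81.5 kcal/mol and misses by 0.2 kcal/mol: within the allowance. This step is one of the 162 steps counted.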